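`C1CC1[N+:8](=[CH2:6])[O-:1].COC[C:5]#[CH:4]`

A cyclopropyl group sits on N8 and a methoxymethyl group on C5 in the reaction as drawn: `C1CC1[N+:8](=[CH2:6])[O-:1].COC[C:5]#[CH:4]>>COC[C:5]1=[CH:4][CH2:6][N:8](C2CC2)[O:1]1`. As drawn, from left to right, this step is a 1,3-dipolar cycloaddition of a nitrone to an alkyne. The nitrone `[CH2:6]=[N+:8]([O-:1])C1CC1` presents a chain of three atoms: C6, N8 and O1. C6 is an unsubstituted methylene carbon with two hydrogens, joined to N8 by a double bond. N8 bears the positive formal charge and has three neighbours: C6, O1 and one carbon of the three-membered ring. O1 is bonded to N8 alone and bears the negative formal charge. The cyclopropyl group is the sole carbon substituent on N8, and C6 and O1, the two ends of the chain, carry no substituent. The alkyne `[CH:4]#[C:5]COC` has a single substituent. C4 is its terminal carbon and bears one hydrogen. C5 is its inner carbon, joined to C4 by a triple bond and to a methylene carbon by a single bond. That methylene carbon carries the methoxy oxygen, whose other neighbour is a methyl group, and this oxygen stands two bonds away from C5. The labels pair the ends of the two molecules: C6 meets C4, the carbon bearing hydrogen, and O1 meets C5, the carbon bearing the methoxymethyl group. Two bonds form in this step. C6-C4 is a new carbon-carbon bond, and O1-C5 is a new carbon-oxygen bond. C6-N8 drops to a single bond, and C4-C5 drops from a triple to a double bond. The product `COC[C:5]1=[CH:4][CH2:6][N:8](C2CC2)[O:1]1` holds a new five-membered ring closed by these two new bonds; N8 and O1 are neutral in it, N8 still bears the cyclopropyl group, and C5 still bears the methoxymethyl group. B3LYP-D3(BJ)/def2-SVP, gas phase, for energies, geometries and harmonic frequencies alike; in this class two molecules meet at the saddle point, and both barriers count from the separated molecules. Vibrations keep half a quantum each even at absolute zero: the zero-point energy; its change on the way to the saddle point goes into the barrier. In electronic energy 6.6 kcal/mol, with zero-point energy 7.6 kcal/mol: this reaction's correction comes to +1.0 kcal/mol. In the 203 reactions counted for this class the median correction is +1.1 kcal/mol, four in five from +0.8 kcal/mol to +1.4 kcal/mol. Among these reactions a correction of +1.1 kcal/mol brought the electronic barrier to the one with zero-point energy, within a margin of 0.3 kcal/mol, in at least four cases in five. Here: 7.7 kcal/mol by the sum, 7.6 kcal/mol by the calculation: 0.1 kcal/mol apart, inside the margin.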